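I start at the reactant end. Two separate molecules, every bond as drawn. The step on the page is `CC(=O)[C:4]#[N+:6][O-:1].C[C@H](Br)[CH:8]=[O:2]>>CC(=O)[C:4]1=[N:6][O:1][C@H:8]([C@H](C)Br)[O:2]1`. The step drawn here, read from left to right, is a 1,3-dipolar cycloaddition of a nitrile oxide to a carbonyl group.

I take the atoms one molecule at a time. The nitrile oxide is `CC(=O)[C:4]#[N+:6][O-:1]`. C4 sits in a triple bond to N6. N6 carries the positive formal charge. O1 is bonded to N6 and carries the negative formal charge. C4 also bears an acetyl group. The carbonyl partner is `C[C@H](Br)[CH:8]=[O:2]`. C8 is double-bonded to O2 and bears one hydrogen. Its remaining bond goes to a carbon that holds a bromine atom and a methyl group. That carbon keeps both groups on the right-hand side, which is `CC(=O)C1=NO[C@H]([C@H](C)Br)O1`.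

Now the bookkeeping. Two bonds must form. C4-O2 forms between the end carbon of one molecule and the carbonyl oxygen of the other. O1-C8 forms between the oxide oxygen and the carbonyl carbon. The product holds a ring of five atoms. I walk round it: C4, N6, O1, C8, O2, and back to C4. C4-N6 is triple on the left and double on the right. O2-C8 drops to a single bond. I commit to that and turn to the path.

I need the ground rules in place: the level is B3LYP-D3(BJ)/def2-SVP in the gas phase and the energies are given in electronic energy, unless something else is named; a barrier is counted from the complex of the two partners. The bond orders are of Wiberg's kind, in the IAO basis.

I put my eye on C4 with O2, and on O1 with C8. At 25% of the stretch of the path in which the bonds change the electronic energy at B3LYP-D3(BJ)/def2-SVP in the gas phase is 13.2 kcal/mol above the complex of the two partners, with C4-O2 at 2.14 Å (bond order 0.14), O1-C8 at 2.31 Å (0.15).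

Where does the transition state lie? The transition state lies at 43% of the stretch of the path in which the bonds change. Which lengths and bond orders do C4-O2 and O1-C8 have at that point? At 43% of the stretch of the path in which the bonds change the electronic energy at B3LYP-D3(BJ)/def2-SVP in the gas phase is 16.0 kcal/mol above the complex of the two partners, with C4-O2 at 1.93 Å (bond order 0.33), O1-C8 at 2.14 Å (0.29).

How high is the climb? The calculation gives a barrier of 16.0 kcal/mol in electronic energy above the complex of the two partners at B3LYP-D3(BJ)/def2-SVP in the gas phase. Beside it stands a barrier of 17.2 kcal/mol in electronic energy above the complex of the two partners at ωB97M-V/def2-TZVP//B3LYP-D3(BJ)/def2-SVP in the gas phase.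

How far have the bond changes come at that saddle point? Judged by how far the bond changes have come at the transition state, 31% on average (under 40% early, over 60% late), the transition state is early; the per cent of the stretch says where it lies on the way, which is another measure. The path has a single stage.

I go on down the path and return to the pairs I was watching, C4 with O2 and O1 with C8. At 98% of the stretch of the path in which the bonds change the electronic energy at B3LYP-D3(BJ)/def2-SVP in the gas phase is 16.5 kcal/mol below the complex of the two partners, with C4-O2 at 1.40 Å (bond order 0.99), O1-C8 at 1.56 Å (0.84).

At 98% of that stretch the path is not yet at its end: the energy there lies 6.2 kcal/mol above the minimum at the product end of the path. The step has a reaction energy in electronic energy between the minima at the two ends of the path at B3LYP-D3(BJ)/def2-SVP in the gas phase that comes to -22.7 kcal/mol. This step's reaction energy is better taken from ωB97M-V/def2-TZVP, which on the same geometries gives -31.9 kcal/mol.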